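`CC(C)O[C:5](=[O:9])[CH:1]=[C:2]=[O:8].C[C:4](C(F)(F)F)=[O:10]>>CC(C)O[C:5]1=[CH:1][C:2](=[O:8])[O:10][C@@:4](C)(C(F)(F)F)[O:9]1`

`Clc1ccc([C:5]([CH:1]=[C:2]=[O:8])=[O:9])cc1.C[C:4](C(F)(F)F)=[O:10]>>C[C@@:4]1(C(F)(F)F)[O:9][C:5](c2ccc(Cl)cc2)=[CH:1][C:2](=[O:8])[O:10]1`

The two reactions shown share their class: either one, taken from left to right as drawn, is a [4+2] cycloaddition of an alpha-oxoketene with a carbonyl compound to a 1,3-dioxin-4-one.

The isopropoxy member and the 4-chlorophenyl member start from the same ketone: its carbonyl carbon C4 carries a methyl group and a trifluoromethyl group and is double-bonded to O10. The other molecule on each left-hand side is a ketene. Its C1 is double-bonded to C2, which is double-bonded to O8, and C1 also carries one hydrogen and is bonded to the carbonyl carbon C5, whose oxygen is O9.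

Each right-hand side is a single molecule built on a six-membered ring that holds two oxygen atoms. Going round that ring, the atoms are C5, C1, C2, O10, C4 and O9. Two bonds form in each reaction, O9-C4 and C2-O10, and these are the bonds that close the ring. O9-C5, C1-C2 and C4-O10 each drop to a single bond, while C5-C1 rises to a double bond. No pair of atoms bonded on the left-hand side is parted on the right-hand side.

The one group that is changed sits on C5. In the isopropoxy member it is an isopropoxy group, joined to C5 through its oxygen. In the 4-chlorophenyl member it is a 4-chlorophenyl ring, joined to C5 through a ring carbon. On the left-hand side, that group stands on the carbonyl carbon. On the right-hand side, it stands on the ring atom between O9 and C1. On both sides, it is attached directly to an atom whose bonds change.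

Lower means more negative or less positive, and a lower member is named only where the two differ by more than 1.0 kcal/mol; for both members the reaction energy is taken between the separate, relaxed molecules of the two sides, right-hand side less left-hand side; the reaction energies compared are electronic ones, from the single level B3LYP-D3(BJ)/def2-SVP; the four numbers rest on the structures optimised in the gas phase.

In the gas phase, -21.1 kcal/mol is computed as the reaction energy of the isopropoxy member, -33.3 kcal/mol as that of the 4-chlorophenyl member; the two differ by 12.2 kcal/mol, with the 4-chlorophenyl member the lower.

The isopropoxy member has a reaction energy of -20.3 kcal/mol in a conductor-like polarizable continuum model of acetonitrile, the 4-chlorophenyl member one of -30.9 kcal/mol; the difference comes to 10.6 kcal/mol, and the lower value belongs to the 4-chlorophenyl member.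

Subtracting the isopropoxy member's reaction energy from the 4-chlorophenyl member's gives the energy of a formal exchange: the 4-chlorophenyl member's reaction forwards, the isopropoxy member's backwards.

The isopropoxy member's reaction energy shifts by +0.8 kcal/mol between the gas phase and the conductor-like model of acetonitrile; the 4-chlorophenyl member's shifts by +2.4 kcal/mol; with its sign, the difference is -12.2 kcal/mol before and -10.6 kcal/mol after the change, 1.6 kcal/mol apart.

For this class the count runs over 824 pairs, which draw on 468 reactions: a reaction energy shifts by 1.7 kcal/mol in the median, a difference by 0.5 kcal/mol (sizes only); eight in ten differences change by 1.1 kcal/mol at most; 551 pairs can be ranked in the gas phase, and in the conductor-like model of acetonitrile the ranking is unchanged in 502, reversed in 1 and lost, as too close, in 48; this pair was itself counted.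

Looking ahead to the next pair of this class, the difference in the gas phase is kept as the estimate in the conductor-like model of acetonitrile, with 1.1 kcal/mol either way covering eight cases out of ten; the ranking is kept in 502 of 551 ranked pairs; one reaction energy alone shifts by 1.7 kcal/mol in the median, at least double the 0.5 kcal/mol of a difference; agreement between the two settings is counted; the accuracy of the continuum model is a separate matter.

This pair: a change of 1.6 kcal/mol in the difference, outside the 1.1 kcal/mol that covers eight pairs in ten; the ranking is the same both times: the 4-chlorophenyl member lies lower in the gas phase and in the conductor-like model of acetonitrile.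

How often such an estimate holds was counted on some computed cases of the class; for further cases it may hold less often.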